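A: Start with the drawings, `[CH2:9]=[CH:13][CH2:7][O:10][c:4]1[cH:11][cH:1][cH:8]c[c:3]1C(F)F` and `[CH2:9]=[CH:13][CH2:7][O:10][c:4]1[cH:11][cH:1][cH:8][cH:3][c:2]1COC`. Each is a benzene ring with an allyl ether on C4, joined through O10. The allyl chain runs O10, C7, C13, C9.

B: And the reacting atoms?

A: For the difluoromethyl member the reaction is `FC(F)[c:3]1c[cH:8][cH:1][cH:11][c:4]1[O:10][CH2:7][CH:13]=[CH2:9]>>FC(F)[C:3]1=C[CH:8]=[CH:1][C@@H:11]([CH2:9][CH:13]=[CH2:7])[C:4]1=[O:10]`. C11-C9 forms and O10-C7 breaks. C4-O10 rises to a double bond, C7-C13 rises to a double bond and C13-C9 drops to a single bond.

B: Where does the group that differs stand?

A: On the ring carbon beside C4, opposite C11. That carbon is C3 in the difluoromethyl member and C2 in the methoxymethyl member. No bond of the group itself forms or breaks. C11, the other neighbour of C4, carries hydrogen in both.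

B: What would one expect from those drawings alone?

A: The forecaster reasoned that the breaking bond would leave partial negative charge on the oxygen. A group withdrawing electrons through the bonds should stabilise that oxygen and the emerging carbonyl. The forecaster judged the difluoromethyl group strongly withdrawing and the methoxymethyl group only mildly so.

B: Would a withdrawing group also make C11 less nucleophilic?

A: It might, but the forecaster thought that effect would be attenuated at C11. A weak contact between the difluoromethyl hydrogen and the ether oxygen could stabilise the reactant and cancel part of this. The forecaster expected the difluoromethyl member to have the lower barrier and guessed a figure for the gap.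

B: On to the barriers.

A: The level is ωB97M-V/def2-TZVP//B3LYP-D3(BJ)/def2-SVP in the gas phase and the energies are given in electronic energy, unless something else is named; a barrier is counted from the reactant at its lowest located minimum. The blind forecast that the difluoromethyl member would have the lower barrier holds: the barrier in electronic energy above the reactant at its lowest located minimum at ωB97M-V/def2-TZVP//B3LYP-D3(BJ)/def2-SVP in the gas phase for the difluoromethyl member, 38.2 kcal/mol, is lower than that for the methoxymethyl member, 39.8 kcal/mol.

B: The size of the gap?

A: The blind forecast of 1.2 kcal/mol for the gap by which the difluoromethyl member would lie below the other, both barriers taken in electronic energy above the reactant at its lowest located minimum at ωB97M-V/def2-TZVP//B3LYP-D3(BJ)/def2-SVP in the gas phase, came out 0.4 kcal/mol too small, which counts as a hit.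

B: Counted from one member to the other?

A: The barrier in electronic energy above the reactant at its lowest located minimum at ωB97M-V/def2-TZVP//B3LYP-D3(BJ)/def2-SVP in the gas phase of the difluoromethyl member lies 1.6 kcal/mol below that of the methoxymethyl member.

B: Now each transition state. The group stands beside C4, and C4 carries O10. The next bond to ask about is O10-C7.

A: By bond order is meant the Wiberg bond order in the IAO basis, at B3LYP-D3(BJ)/def2-SVP. As for its length, O10-C7 at the transition state of the difluoromethyl member, 2.17 Å, is longer than that bond at the transition state of the methoxymethyl member, 2.13 Å.

B: And C11-C9?

A: The two members are about the same in the C11-C9 distance, the mean share of their change in bond order that the two forming and breaking bonds have made and the synchronicity, all at the transition state.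

B: Inside each member, how do the two bonds stand against one another?

A: At the transition state of the difluoromethyl member, O10-C7 is further along than C11-C9. At the transition state of the methoxymethyl member, C11-C9 is less advanced than O10-C7.

B: And where on the path do these saddle points lie?

A: The transition state is central in both members.

B: Where does the step end?

A: The products are `C=CC[C@@H]1C=CC=C(C(F)F)C1=O` and `C=CC[C@@H]1C=CC=C(COC)C1=O`, and the reaction energy in electronic energy between the separate, relaxed molecules of the two sides at ωB97M-V/def2-TZVP//B3LYP-D3(BJ)/def2-SVP in the gas phase for the difluoromethyl member, 9.3 kcal/mol, is higher than that for the methoxymethyl member, 7.7 kcal/mol.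

B: And the barriers at the geometry's own level?

A: The barrier in electronic energy above the reactant at its lowest located minimum at B3LYP-D3(BJ)/def2-SVP in the gas phase for the methoxymethyl member, 33.4 kcal/mol, is higher than that for the difluoromethyl member, 32.1 kcal/mol.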